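What does a single group on one carbon change in a reaction between two small molecules, and what at the transition state goes with the barrier? Nothing can be said about that before the structures are on the table. Take the ethyl member, drawn as `CC/[CH:3]=[CH:4]/[CH:7]=[O:8].CC(C)O[CH:1]=[CH2:9]>>CC[C@@H:3]1[CH:4]=[CH:7][O:8][C@@H:1](OC(C)C)[CH2:9]1`. Its aldehyde partner is `CC/[CH:3]=[CH:4]/[CH:7]=[O:8]`, with the ethyl group on C3. The methoxy member has `CO/[CH:3]=[CH:4]/[CH:7]=[O:8]` in that place, with a methoxy group on the same C3. In the two reactions the other molecule, `CC(C)O[CH:1]=[CH2:9]`, is the same.

Two bonds form, C3-C9 and O8-C1, and a ring of six atoms closes. C4-C7 rises to a double bond, while C3-C4, C7-O8 and C9-C1 each drop to a single bond. The group that varies therefore sits directly on an atom of a new bond. The other new bond, O8-C1, lies at the far end of the chain from C3.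

Three things have to be known. Does the barrier move at all? Does the bond at C3 respond, the bond at the far end, or both? Does the charge on C3 respond?

Energies need a convention: unless something else is named, an energy here is an electronic energy at ωB97M-V/def2-TZVP on geometries from B3LYP-D3(BJ)/def2-SVP in the gas phase and a barrier is counted from the separated molecules. Now the barrier: in the calculation, from the methoxy member to the ethyl member the barrier in electronic energy above the separated molecules at ωB97M-V/def2-TZVP//B3LYP-D3(BJ)/def2-SVP in the gas phase goes down by 2.0 kcal/mol, from 20.3 kcal/mol to 18.3 kcal/mol. How does the same pair look at the level of the geometries? As computed, the barrier in electronic energy above the separated molecules at B3LYP-D3(BJ)/def2-SVP in the gas phase for the methoxy member, 14.1 kcal/mol, is higher than that for the ethyl member, 11.3 kcal/mol.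

A barrier is one number per member. What has to be known next is the structure behind it, one bond at a time. Charges and progress along a bond need a definition: by bond order is meant the Wiberg bond order in the IAO basis, by charge the IAO charge, at B3LYP-D3(BJ)/def2-SVP.

Start at the changed carbon: how long is C3-C9 in each member? In the optimised structures, C3-C9 at the transition state of the methoxy member, 1.96 Å, is shorter than that bond at the transition state of the ethyl member, 2.01 Å. The other end of the new ring remains: how long is O8-C1 in each? O8-C1 at the transition state of the ethyl member, 2.34 Å, is longer than that bond at the transition state of the methoxy member, 2.24 Å. Within one member, which of the two new bonds has come further? At the transition state of the ethyl member, C3-C9 is further along than O8-C1, and at the transition state of the methoxy member, C3-C9 is further along than O8-C1. How far has each path come overall at that point? The transition state is early in both members.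

What sits on C3 itself, the atom that carries the change? By the calculation, the charge on C3 at the transition state of the methoxy member, 0.15 e, is more positive than that at the transition state of the ethyl member, -0.03 e. And on the other reacting atoms? The two members are about the same in the charge on O8, the charge on C9 and the charge on C1, all at the transition state.

Where does each step end, once the ring is closed? In the calculation, the reaction energy in electronic energy between the separate, relaxed molecules of the two sides at ωB97M-V/def2-TZVP//B3LYP-D3(BJ)/def2-SVP in the gas phase for the methoxy member, -26.9 kcal/mol, is higher than that for the ethyl member, -32.7 kcal/mol.

Which way does the O8-C1 distance go with the barrier in this pair?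

In this pair the lower barrier in electronic energy above the separated molecules at ωB97M-V/def2-TZVP//B3LYP-D3(BJ)/def2-SVP in the gas phase goes with the longer O8-C1 distance at the transition state.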